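`Brc1ccc([C:5]2=[CH:3][CH2:7]O[CH2:8]2)cc1`

Across ten rings that differ only in the group on C5, which other quantity changes from member to member along with the barrier to losing a molecule of hydrogen? All ten share one reaction, written for the 4-bromophenyl member as `Brc1ccc([C:5]2=[CH:3][CH2:7]O[CH2:8]2)cc1>>Brc1ccc(-[c:5]2[cH:3][cH:7]o[cH:8]2)cc1.[H][H]`. The reactant `Brc1ccc([C:5]2=[CH:3][CH2:7]O[CH2:8]2)cc1` is a five-membered ring of four carbons and one oxygen, with a double bond between C3 and C5. The ring oxygen is bonded to C7 and C8, and each of these two carbons carries two hydrogens. One hydrogen leaves each carbon: H7-C7 breaks, C8-H8 breaks and H7-H8 forms. Inside the ring, C3-C5 drops to a single bond, while C7-C3 and C5-C8 each rise to a double bond. The ring ends as `Brc1ccc(-c2ccoc2)cc1`, beside `[H][H]`.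

What differs sits on C5, a ring carbon bonded directly to C8 and separated from C7 by C3. Six members carry a phenyl ring there: 4-bromophenyl, 4-fluorophenyl, 4-(methoxycarbonyl)phenyl, 4-cyanophenyl, 4-acetylphenyl and 3,5-difluorophenyl. In the first five, the substituent on that phenyl ring stands para to the bond to C5. The 3,5-difluorophenyl member has two fluorines, each meta to that bond. The tert-butyl and trifluoromethyl members also bond C5 to carbon, which makes eight members of that kind. The trimethylsilyl member, `C[Si](C)(C)[C:5]1=[CH:3][CH2:7]O[CH2:8]1`, bonds C5 to silicon, and the chloro member, `ClC1=CCOC1`, bonds it to chlorine.

How high are the barriers? The level is ωB97M-V/def2-TZVP//B3LYP-D3(BJ)/def2-SVP in the gas phase and the energies are given in electronic energy, unless something else is named; a barrier is counted from the reactant at its lowest located minimum. Chlorine on C5 and bromine on a phenyl ring make one pair: the barrier in electronic energy above the reactant at its lowest located minimum at ωB97M-V/def2-TZVP//B3LYP-D3(BJ)/def2-SVP in the gas phase for the chloro member, 55.5 kcal/mol, is higher than that for the 4-bromophenyl member, 54.1 kcal/mol. Fluorine and the ester group, each on a phenyl ring, make a second pair: the barrier in electronic energy above the reactant at its lowest located minimum at ωB97M-V/def2-TZVP//B3LYP-D3(BJ)/def2-SVP in the gas phase for the 4-fluorophenyl member, 54.2 kcal/mol, and that for the 4-(methoxycarbonyl)phenyl member, 54.0 kcal/mol, are about the same. The tert-butyl group and the cyano group on a phenyl ring form a third: the barrier in electronic energy above the reactant at its lowest located minimum at ωB97M-V/def2-TZVP//B3LYP-D3(BJ)/def2-SVP in the gas phase for the tert-butyl member, 53.9 kcal/mol, and that for the 4-cyanophenyl member, 54.0 kcal/mol, are about the same. Silicon and carbon as the atom bonded to C5 mark the fourth pair, where the barrier in electronic energy above the reactant at its lowest located minimum at ωB97M-V/def2-TZVP//B3LYP-D3(BJ)/def2-SVP in the gas phase for the trifluoromethyl member, 54.7 kcal/mol, is higher than that for the trimethylsilyl member, 53.1 kcal/mol. A fifth pair holds the acetyl group and the two fluorines, each on a phenyl ring: the barrier in electronic energy above the reactant at its lowest located minimum at ωB97M-V/def2-TZVP//B3LYP-D3(BJ)/def2-SVP in the gas phase for the 4-acetylphenyl member, 54.0 kcal/mol, and that for the 3,5-difluorophenyl member, 54.1 kcal/mol, are about the same. The spread comes to a range of 2.4 kcal/mol between the lowest and the highest value of the barrier in electronic energy above the reactant at its lowest located minimum at ωB97M-V/def2-TZVP//B3LYP-D3(BJ)/def2-SVP in the gas phase in the series.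

The geometry of the transition state comes next. Bond orders are Wiberg bond orders in the IAO basis, at B3LYP-D3(BJ)/def2-SVP. How far have the bonds come? The transition state is central in all ten members. The optimised structure of the 4-bromophenyl member shows 1.06 Å for H7-H8 and 1.52 Å for H7-C7 and 1.50 Å for C8-H8 at the transition state of the 4-bromophenyl member. The three forming and breaking bonds have made 48% of their change in bond order on average, and at the transition state of the 4-bromophenyl member, H7-C7 and C8-H8 are about equally far along. With chlorine on C5, the calculation has 1.05 Å for H7-H8 and 1.52 Å for H7-C7 and 1.51 Å for C8-H8 at the transition state of the chloro member, and with silicon on C5 it has 1.06 Å for H7-H8 and 1.51 Å for H7-C7 and 1.50 Å for C8-H8 at the transition state of the trimethylsilyl member. How evenly do the bonds change in these two? The values are a synchronicity of 0.95 at the transition state of the chloro member and a synchronicity of 0.94 at the transition state of the trimethylsilyl member.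

The reaction energies come next, pair by pair. For chlorine and bromine, the calculation has a reaction energy of 16.5 kcal/mol in electronic energy between the separate, relaxed molecules of the two sides at ωB97M-V/def2-TZVP//B3LYP-D3(BJ)/def2-SVP in the gas phase for the chloro member beside a reaction energy of 14.8 kcal/mol in electronic energy between the separate, relaxed molecules of the two sides at ωB97M-V/def2-TZVP//B3LYP-D3(BJ)/def2-SVP in the gas phase for the 4-bromophenyl member. The fluorine and ester pair comes to a reaction energy of 15.0 kcal/mol in electronic energy between the separate, relaxed molecules of the two sides at ωB97M-V/def2-TZVP//B3LYP-D3(BJ)/def2-SVP in the gas phase for the 4-fluorophenyl member and a reaction energy of 14.7 kcal/mol in electronic energy between the separate, relaxed molecules of the two sides at ωB97M-V/def2-TZVP//B3LYP-D3(BJ)/def2-SVP in the gas phase for the 4-(methoxycarbonyl)phenyl member. Next stand a reaction energy of 14.4 kcal/mol in electronic energy between the separate, relaxed molecules of the two sides at ωB97M-V/def2-TZVP//B3LYP-D3(BJ)/def2-SVP in the gas phase for the tert-butyl member and a reaction energy of 14.6 kcal/mol in electronic energy between the separate, relaxed molecules of the two sides at ωB97M-V/def2-TZVP//B3LYP-D3(BJ)/def2-SVP in the gas phase for the 4-cyanophenyl member. The pair with silicon and carbon on C5 has a reaction energy of 13.1 kcal/mol in electronic energy between the separate, relaxed molecules of the two sides at ωB97M-V/def2-TZVP//B3LYP-D3(BJ)/def2-SVP in the gas phase for the trimethylsilyl member and a reaction energy of 14.1 kcal/mol in electronic energy between the separate, relaxed molecules of the two sides at ωB97M-V/def2-TZVP//B3LYP-D3(BJ)/def2-SVP in the gas phase for the trifluoromethyl member. The pair of the acetyl group and the two fluorines gives a reaction energy of 14.8 kcal/mol in electronic energy between the separate, relaxed molecules of the two sides at ωB97M-V/def2-TZVP//B3LYP-D3(BJ)/def2-SVP in the gas phase for the 4-acetylphenyl member and a reaction energy of 14.7 kcal/mol in electronic energy between the separate, relaxed molecules of the two sides at ωB97M-V/def2-TZVP//B3LYP-D3(BJ)/def2-SVP in the gas phase for the 3,5-difluorophenyl member. Does the reaction energy go along with the barrier here? Among the ten members, in every pair that differs in both, the lower barrier in electronic energy above the reactant at its lowest located minimum at ωB97M-V/def2-TZVP//B3LYP-D3(BJ)/def2-SVP in the gas phase goes with the lower reaction energy between the separate, relaxed molecules of the two sides; in one further pair the barrier differs though the reaction energy does not.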